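`C=[C:3]([OH:7])[CH:9](N)[C:4](C)=O`

The ring of atoms in which the bonds change has four members at the saddle point, C3, O7, C4 and C9, in the reaction `C=[C:3]([OH:7])[CH:9](N)[C:4](C)=O>>C=[C:3]=[CH:9]N.C[C:4](=O)[OH:7]`.

In this step a carbon-oxygen bond forms, a carbon-carbon bond breaks, a carbon-oxygen bond breaks and a carbon-carbon single bond becomes a double bond; the steps of its class, steps that start from one molecule, taken from two public data sets and computed anew, all share this pattern of bonds between the same elements. The sorting looks at the changing bonds and at which of them share an atom, at nothing beyond in the molecule; the members hold up to 10 non-hydrogen atoms.

What is the starting molecule? It is an open chain of five carbon atoms, with an enol at one end and a ketone at the other, and an amino group on the middle carbon.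

What sits at the reacting atoms? C3 is the enol carbon: it bears the hydroxyl oxygen O7 and is double-bonded to a methylene end. C9 stands between C3 and C4 and bears the amino group and one hydrogen. C4 is the carbonyl carbon and bears a methyl group. O7 bears one hydrogen.

How are these atoms linked in the reactant? C9 is bonded to both C3 and C4, and O7 is bonded to C3 alone. C4 and O7 share no bond.

Which bonds change? C3-O7 breaks and C4-O7 forms. C9-C4 breaks, which cuts the chain in two. C9-C3 rises to a double bond.

What is new in the products? One is an allene, in which C3 bears two double bonds, one of them to C9. The other is acetic acid, in which C4 now bears the hydroxyl group of O7 beside its carbonyl oxygen.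

Both barriers count from the minimum at the reactant end of the path, at B3LYP-D3(BJ)/def2-SVP, with geometries and harmonic frequencies of that level, as an ideal gas at 298.15 K and 1 atm; in this class one molecule passes through the saddle point. Three terms lead from the electronic barrier to the free energy of activation: zero-point energy, thermal enthalpy, and minus the temperature times the entropy, each as a change. A correction of -3.2 kcal/mol leads from this step's barrier of 75.2 kcal/mol in electronic energy to 72.0 kcal/mol in free energy. 325 steps of the class are counted: their median correction is -2.8 kcal/mol, and four of five run from -4.6 kcal/mol to -1.5 kcal/mol; this step's correction lies inside that range. Taking 2.8 kcal/mol off the electronic barrier of each of these steps gave the one in free energy to within 1.8 kcal/mol in at least four cases in five: the margin to keep. On this step the rule predicts 72.4 kcal/mol, the calculation finds 72.0 kcal/mol, 0.4 kcal/mol away, inside the margin.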